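`C/[N:9]=[N+:6](\C)[N-:3]c1c(F)c(F)c(F)c(F)c1F.C[C:7]#[CH:5]>>C[N:9]1[N:6](C)[N:3](c2c(F)c(F)c(F)c(F)c2F)[C:7](C)=[CH:5]1`

`C/[N:9]=[N+:6](\C)[N-:3]c1c(F)c(F)c(F)c(F)c1F.FC(F)(F)[C:7]#[CH:5]>>C[N:9]1[N:6](C)[N:3](c2c(F)c(F)c(F)c(F)c2F)[C:7](C(F)(F)F)=[CH:5]1`

Each of the two reactions drawn here, read from left to right, is a 1,3-dipolar cycloaddition of an azimine to an alkyne.

A single group separates the two drawings: the substituent on C7 of the alkyne is a methyl group in the methyl member and a trifluoromethyl group in the trifluoromethyl member. C7 is itself one of the reacting atoms, and the changed group is attached directly to it.

The azimine is the same molecule in both reactions. It is a chain of three nitrogen atoms: N9 carries a methyl group and is joined by a double bond to N6, which carries a second methyl group and a formal positive charge, and N3 carries a formal negative charge and a pentafluorophenyl ring. Each alkyne is terminal, with a hydrogen on C5 and a triple bond between C5 and C7.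

In both reactions two bonds form, N9-C5 and N3-C7, and no bond breaks in the drawing. The N9-N6 double bond drops to a single bond, and the C5-C7 triple bond becomes a double bond.

Each product is a neutral five-membered ring of N9, N6, N3, C7 and C5. Its three nitrogen atoms stand in a row and keep their substituents, C5 keeps its hydrogen, and C7 carries the varied group, bonded next to the N3 that bears the pentafluorophenyl ring.

The barriers are told in electronic energy, all of them at B3LYP-D3(BJ)/def2-SVP; the zero of both barriers is the separated molecules; the energies in both media rest on the geometries optimised in the gas phase; gaps of 1.0 kcal/mol or less are left uncalled.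

The methyl member's barrier stands at 12.4 kcal/mol and the trifluoromethyl member's at 8.4 kcal/mol in the gas phase; between the two lies a gap of 4.0 kcal/mol, the trifluoromethyl member being the lower.

In a conductor-like polarizable continuum model of toluene the barrier is 14.7 kcal/mol for the methyl member and 9.1 kcal/mol for the trifluoromethyl member, a gap of 5.6 kcal/mol with the trifluoromethyl member as the lower.

With the change of medium the methyl member's barrier moves by +2.3 kcal/mol and the trifluoromethyl member's by +0.7 kcal/mol; the trifluoromethyl member's barrier less the methyl member's makes a gap of -4.0 kcal/mol before the change and of -5.6 kcal/mol after, a move of 1.6 kcal/mol.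

For the 532 pairs counted in this class, which 359 reactions make up, the sizes of the moves have these medians: 2.0 kcal/mol for a barrier, 0.6 kcal/mol for a gap; for eight of ten gaps the move is 1.2 kcal/mol or less; where the gap is called in the gas phase, in 355 pairs, the order holds in the conductor-like model of toluene in 325, turns in 2 and is too close to call in 28; this pair is one of those counted.

With a further pair of the class in view, the gap in the gas phase carries over to the conductor-like model of toluene as it is, within 1.2 kcal/mol in eight cases of ten; a barrier by itself moves by 2.0 kcal/mol in the median, at least twice as far as a gap (0.6 kcal/mol); these numbers are on the change of medium alone, not on how true the continuum model is.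

This pair's own move of the gap, 1.6 kcal/mol, lies beyond the 1.2 kcal/mol of eight in ten; the order of the two holds, with the trifluoromethyl member the lower in the gas phase as in the conductor-like model of toluene.

How often such an estimate holds was counted on some computed cases of the class; for further cases it may hold less often.

B3LYP-D3(BJ)/def2-SVP puts the gas-phase barriers too low: on the same geometries ωB97M-V/def2-TZVP gives 19.8 kcal/mol for the methyl member and 15.3 kcal/mol for the trifluoromethyl member.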